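`CC(C)(C)/[CH:5]=[CH:1]/[CH2:2][N:3]=[N+:6]=[N-:7]>>CC(C)(C)[C@@H:5]([CH:1]=[CH2:2])[N:7]=[N+:6]=[N-:3]`

`CC(=O)/[CH:5]=[CH:1]/[CH2:2][N:3]=[N+:6]=[N-:7]>>CC(=O)[C@@H:5]([CH:1]=[CH2:2])[N:7]=[N+:6]=[N-:3]`

As drawn, from left to right, either reaction is a [3,3]-sigmatropic shift of an allylic azide (Winstein rearrangement).

Common to both reactions is the reacting framework: a chain of three carbons, C5, C1 and C2, with a trans double bond drawn between C5 and C1, and a methylene carbon, C2, that carries the azide group through N3. The azide group runs from N3 through the central N6 to the terminal N7. In the same step, for both members, the N7-C5 bond forms and the N3-C2 bond breaks, while C1-C5 drops to a single bond and C2-C1 rises to a double bond. The azide group is drawn with two double bonds on either side of the arrow, but it is attached through the opposite end: N7 is the nitrogen bound to carbon in the product, and N3 is the free terminal atom.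

The one group that is changed is the substituent on C5: a tert-butyl group in the tert-butyl member and an acetyl group, attached through its carbonyl carbon, in the acetyl member. It sits directly on a reacting atom, one of the two atoms of the new bond. Each product is an isomer of its reactant, with a stereocentre at C5 that carries a hydrogen, the azide group, the substituent and a vinyl group made up of C1 and C2.

The geometries come from B3LYP-D3(BJ)/def2-SVP for both kinds of energy, the harmonic frequencies from the same level; a gap is called only where it is larger than 1.0 kcal/mol; all barriers here come from one level, B3LYP-D3(BJ)/def2-SVP, in the gas phase; for either member a barrier is the height above the reactant at its lowest located minimum; a free energy here means 298.15 K and an ideal gas at 1 atm for every molecule.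

The tert-butyl member comes to a barrier of 23.5 kcal/mol in electronic energy, the acetyl member to one of 26.0 kcal/mol: the tert-butyl member has the lower barrier, by 2.5 kcal/mol.

In free energy the barrier is 24.1 kcal/mol for the tert-butyl member and 26.4 kcal/mol for the acetyl member; between the two lies a gap of 2.3 kcal/mol, the tert-butyl member being the lower.

With the change of the kind of energy the tert-butyl member's barrier moves by +0.6 kcal/mol and the acetyl member's by +0.4 kcal/mol; the acetyl member's barrier less the tert-butyl member's makes a gap of +2.5 kcal/mol before the change and of +2.3 kcal/mol after, a move of 0.2 kcal/mol.

Taking the counted pairs of the class together, 107 pairs of 83 reactions, a single barrier moves by a median of 0.1 kcal/mol, the gap of a pair by a median of 0.3 kcal/mol, signs left aside; eight of ten gaps stay within 0.6 kcal/mol; of the 93 pairs whose gap is called in electronic energy, the order in free energy is the same in 88, the reverse in none and too close to call in 5; this pair is among those counted.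

Turning to a further pair of the class, the gap in free energy is usually found within 0.6 kcal/mol of the gap in electronic energy; a single barrier moves no further here than a gap: 0.1 kcal/mol in the median against 0.3 kcal/mol; the 0.6 kcal/mol comes from the spread of the gaps' moves and says nothing of the error of the harmonic treatment.

This pair's own move of the gap, 0.2 kcal/mol, lies within the 0.6 kcal/mol that covers eight cases of ten; and the order stands: the lower barrier is the tert-butyl member's in electronic energy and in free energy.

How often such an estimate holds was counted on some computed cases of the class; for further cases it may hold less often.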